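In `CS[C:3]([O:8][C:1](C)(C)[CH:2]=[CH2:4])=[S:9]>>CS[C:3](=[O:8])[S:9][CH2:4][CH:2]=[C:1](C)C`, the bond S9-C4 has to be made and the bond O8-C1 has to be broken. The step drawn here, read from left to right, is a [3,3] rearrangement of an O-allylic thiono compound to the S-allylic thiolo compound, drawn as one step. The reactant is built around C3, which carries a methylthio group, a double bond to S9 and a single bond to O8. O8 links C3 to C1, and C1 bears two methyl groups and a vinyl group made up of C2 and C4, with C4 as its methylene end. In the product, C3 is a carbonyl carbon: C3-O8 rises to a double bond, and S9-C3 drops to a single bond. The two sulfur atoms on C3 are those of the methylthio group and S9, and S9 is bonded to C4, now a methylene group within a chain of S9, C4, C2 and C1. Along that chain, C2-C4 drops to a single bond and C1-C2 rises to a double bond, and C1 is a doubly bonded carbon bearing two methyl groups. At the saddle point the reacting atoms form a ring of six atoms, in the chair form. The level is B3LYP-D3(BJ)/def2-SVP throughout, and the kind of energy is electronic; no structure was relaxed in a solvent model: each such model acts on the gas-phase geometries as they are; each barrier stands above the reactant at its lowest located minimum. This step's barrier stands at 18.5 kcal/mol in the gas phase and at 15.4 kcal/mol in a conductor-like polarizable continuum model of acetonitrile, and the shift is -3.1 kcal/mol. In the class as counted, 367 steps, the median of the shifts is -1.6 kcal/mol, and -2.5 kcal/mol to -0.5 kcal/mol is the span of eight in ten; this step belongs to those counted and lies below that span. If a further step of this class is in question, take 1.6 kcal/mol off the value in the gas phase, and the result estimates that step's barrier in the conductor-like model of acetonitrile; the margin that goes with the estimate is 1.1 kcal/mol (so far does the span reach from its median); the margin is as wide as the shift scatters in the class and says nothing of a model's accuracy; more than half of the median shift is margin here (1.1 kcal/mol of 1.6 kcal/mol): the direction carries to a further step, the size much less so. This step's barrier by the rule is 18.5 kcal/mol less 1.6 kcal/mol, which is 16.9 kcal/mol, while the conductor-like model of acetonitrile gives 15.4 kcal/mol, and that leaves 1.5 kcal/mol, outside the margin; without the 1.6 kcal/mol of the rule the gap is 3.1 kcal/mol.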